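`CC(C)(C)C1([S@@H+:9][SiH2-:4])CC1>>CC(C)(C)C1([S:9][SiH3:4])CC1`

`Fc1c(F)c(F)c(C2([S@H+:9][SiH2-:4])CC2)c(F)c1F>>Fc1c(F)c(F)c(C2([S:9][SiH3:4])CC2)c(F)c1F`

Read from left to right, both reactions drawn here are of one class: each is a shift of a hydrogen from sulfur to silicon in the Lewis adduct of a silylene with a single thiol molecule, the second half of the insertion into the S-H bond, computed in the gas phase.

The tert-butyl member and the pentafluorophenyl member share their reacting end: a sulfur, S9, that carries the hydrogen H9 and is joined to the silicon Si4, which bears two further hydrogens. As drawn, S9 has a formal positive charge and Si4 a formal negative one. Each molecule is built on a three-membered carbon ring. S9 is attached to one carbon of that ring, and the other two ring carbons are methylene units. In both reactions the Si4-H9 bond forms and the S9-H9 bond breaks. The one change between the members is the group on the ring carbon that carries S9. That group stands two bonds from S9 and three from Si4, not on a reacting atom but on a neighbour of one. The tert-butyl group is a carbon carrying three methyl groups. The pentafluorophenyl group is a six-membered carbon ring with a fluorine atom on each of five carbons, attached through the sixth. Each product is a neutral silyl sulfide: S9 is joined to the ring carbon and to Si4, Si4 carries three hydrogens, the former H9 among them, and neither atom has a formal charge.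

The zero of both barriers is the reactant at its lowest located minimum; the geometries come from the gas phase for both media; the kind of energy and the level stay the same throughout: electronic energy, at B3LYP-D3(BJ)/def2-SVP; at 1.0 kcal/mol or less a gap counts as too close to call.

The tert-butyl member comes to a barrier of 17.5 kcal/mol in the gas phase, the pentafluorophenyl member to one of 15.4 kcal/mol: the two lie 2.1 kcal/mol apart, and the pentafluorophenyl member has the lower barrier.

For the tert-butyl member the barrier in a conductor-like polarizable continuum model of toluene is 19.4 kcal/mol, for the pentafluorophenyl member it is 17.4 kcal/mol, a gap of 2.0 kcal/mol with the pentafluorophenyl member as the lower.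

Between the gas phase and the conductor-like model of toluene the two barriers move by +1.9 kcal/mol (the tert-butyl member) and +2.0 kcal/mol (the pentafluorophenyl member); the gap between the two, counted as the pentafluorophenyl member's barrier less the tert-butyl member's, changes from -2.1 kcal/mol to -2.0 kcal/mol, by 0.1 kcal/mol.

Among 157 counted pairs that 136 reactions of the class form, 2.1 kcal/mol is the median size of a barrier's move and 0.2 kcal/mol that of a gap's; eight of ten gaps move by 0.4 kcal/mol or less; where the gap is called in the gas phase, in 58 pairs, the order holds in the conductor-like model of toluene in 50, turns in none and is too close to call in 8; this pair is one of those counted.

Should a further pair of this class come up, the estimate of the gap in the conductor-like model of toluene is the gap in the gas phase, to within 0.4 kcal/mol in eight cases of ten; against a gap's 0.2 kcal/mol, a barrier's own median move is 2.1 kcal/mol: twice as much or more; how true the continuum model is lies outside these numbers.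

For this pair the gap's move is 0.1 kcal/mol: within the 0.4 kcal/mol that covers eight cases of ten; the order of the two holds, with the pentafluorophenyl member the lower in the gas phase as in the conductor-like model of toluene.

How often such an estimate holds was counted on some computed cases of the class; for further cases it may hold less often.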